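Which bonds have to be made and which broken in `O=[C:4]1[CH2:6][CH:1]=[CH:8][C@H:5](Cc2ccccc2)[O:9]1>>O=[C:4]=[O:9].c1ccc(C/[CH:5]=[CH:8]\[CH:1]=[CH2:6])cc1`? You break two, C6-C4 and C5-O9, and you make no bond between atoms that were apart in the reactant.

The step drawn here, read from left to right, is a retro-hetero-Diels-Alder loss of carbon dioxide from a 3,6-dihydro-2-pyranone to a diene.

What do you have on the left? One molecule, a cyclic ester whose six-membered ring runs from C4 through C6, C1, C8, C5 and O9 back to C4. C4 is the carbonyl carbon of the ester, and its carbonyl oxygen stands outside the ring. C6 is a methylene group next to that carbonyl carbon, and C1 and C8 share the double bond of the ring. What sits on C5? A benzyl group, and C5 is drawn as a stereocentre.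

And on the right? Two molecules. One is carbon dioxide, built from C4, O9 and the carbonyl oxygen, and in it O9-C4 rises to a double bond. The other is an open-chain diene whose four-carbon chain reads C6, C1, C8, C5. Here C6-C1 rises to a double bond, C8-C5 rises to a double bond, and C1-C8 drops to a single bond. C6 is now the methylene end of the diene. What has become of the stereocentre at C5? It is gone: C5 is a carbon of a double bond, drawn with the benzyl group and C1 on the same side.

In this class one molecule becomes two; a single level serves throughout, B3LYP-D3(BJ)/def2-SVP in the gas phase, for geometries and harmonic frequencies too; each reaction energy is the difference between the separate, relaxed molecules of the two sides: what the product side has, less what the reactant side has. This step's reaction energy: 7.0 kcal/mol in electronic energy, 3.2 kcal/mol with zero-point energy; the correction is -3.8 kcal/mol. The correction is a change in zero-point energy, the energy that every vibration keeps even at absolute zero: one molecule ends as two, so some vibrations have turned into free motion, and the product side holds less zero-point energy. Across all classes, over 8,144 computed steps in which one molecule becomes two (none larger than 24 non-hydrogen atoms), the median of the corrections is -3.8 kcal/mol and four in five fall between -5.0 kcal/mol and -2.4 kcal/mol; where no class is known, take 3.8 kcal/mol off the electronic reaction energy and keep a margin of 1.4 kcal/mol. Within the class, over 492 counted steps, the correction has its median at -3.6 kcal/mol; -3.9 kcal/mol to -3.3 kcal/mol holds four of five; the step told here stands inside that range. On a further step of the class the estimate of the reaction energy with zero-point energy is its electronic reaction energy less 3.6 kcal/mol, give or take 0.3 kcal/mol, as far as that range reaches from the median; what the margin covers is the correction's spread, not the error of a reaction energy. On this step the rule by the count of molecules gives 3.2 kcal/mol, which is the computed value to the tenth. The class's rule, worked likewise: 7.0 kcal/mol less 3.6 kcal/mol gives 3.4 kcal/mol, 0.2 kcal/mol from the computed 3.2 kcal/mol, inside the class's margin of 0.3 kcal/mol; the nearer estimate is the coarser one.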